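The question: how high is the barrier of the step `C[C@H:8]1[CH:7]=[C:4]([N+](=O)[O-])[O:2]1>>C/[CH:8]=[CH:7]/[C:4]([N+](=O)[O-])=[O:2]`, and what does the word "barrier" stand for when one saddle point can carry several numbers?

The reactant `C[C@H:8]1[CH:7]=[C:4]([N+](=O)[O-])[O:2]1` contains a four-membered ring. C8 carries a methyl group and a hydrogen and is bonded to O2 and C7. C4, the other neighbour of O2, carries the nitro group and is joined to C7 by a double bond. The product is an open chain: it runs from the methyl group through C8 and C7 to C4, which holds the nitro group and O2. Set side by side, the two structures show that O2-C8 breaks, O2-C4 rises to a double bond, C7-C8 rises to a double bond and C4-C7 drops to a single bond. The step drawn here, read from left to right, is a four-electron ring opening of a 2H-oxete.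

Three things are open. How high does the saddle point of this step stand? Does that figure change when the same geometries are taken to other levels? Where does the path end?

The word barrier needs a convention before it can carry a number: barriers are counted from the reactant at its lowest located minimum; unless something else is named they are given in electronic energy, in the gas phase, at ωB97M-V/def2-TZVP//B3LYP-D3(BJ)/def2-SVP. The saddle point of this step carries a 22.7 kcal/mol barrier in electronic energy above the reactant at its lowest located minimum at ωB97M-V/def2-TZVP//B3LYP-D3(BJ)/def2-SVP in the gas phase.

That is one correct figure among several, and the geometries can stay as they are while the level changes. The barrier in electronic energy above the reactant at its lowest located minimum in the gas phase, always with the saddle point and the minima on both sides as optimised at B3LYP-D3(BJ)/def2-SVP, comes to 19.9 kcal/mol at B3LYP-D3(BJ)/def2-SVP, 18.4 kcal/mol at B3LYP-D3(BJ)/def2-TZVP, 26.9 kcal/mol at M06-2X/6-31G(d), 25.6 kcal/mol at M06-2X/def2-TZVP and 22.7 kcal/mol at ωB97M-V/def2-TZVP. Each of these can also be set against the level of the geometries themselves. Going from B3LYP-D3(BJ)/def2-SVP to B3LYP-D3(BJ)/def2-TZVP//B3LYP-D3(BJ)/def2-SVP, in electronic energy in the gas phase, lowers the barrier, counted from the reactant at its lowest located minimum, by 1.5 kcal/mol. In turn, going from B3LYP-D3(BJ)/def2-SVP to M06-2X/6-31G(d)//B3LYP-D3(BJ)/def2-SVP, in electronic energy in the gas phase, raises the barrier, counted from the reactant at its lowest located minimum, by 6.9 kcal/mol. Finally, going from B3LYP-D3(BJ)/def2-SVP to M06-2X/def2-TZVP//B3LYP-D3(BJ)/def2-SVP, in electronic energy in the gas phase, raises the barrier, counted from the reactant at its lowest located minimum, by 5.6 kcal/mol.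

One question remains: where does the step lead? The path ends with a -34.7 kcal/mol reaction energy in electronic energy between the minima at the two ends of the path at B3LYP-D3(BJ)/def2-SVP in the gas phase. The step has a -30.5 kcal/mol reaction energy in electronic energy between the minima at the two ends of the path at ωB97M-V/def2-TZVP//B3LYP-D3(BJ)/def2-SVP in the gas phase.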